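Take the step as drawn, and look at the groups on and next to the reacting atoms: `COC[C:5]1=[C:1](C)[C@H:4]2[N:11]=[N:8][C@:6]1(C)[N:3]=[N:10]2>>COC[c:5]1[c:6](C)[n:8][n:11][cH:4][c:1]1C.[N:10]#[N:3]`. As drawn, from left to right, this step is a retro-Diels-Alder loss of dinitrogen from the bicyclic adduct of an azine and an alkyne. Which atoms react? C6 and C4 are the two bridgehead carbons of the reactant, and each holds one of the bonds that break. What sits on them? C6 carries a methyl group, C4 a single hydrogen. Next door, on C5, you find the methoxymethyl group, and on C1 another methyl group. Three bridges of two atoms each join C4 to C6, and you can read each one as a double bond: C1 to C5, N11 to N8, and N3 to N10. What leaves? The pair N3 and N10: C6-N3 breaks and C4-N10 breaks, and those two nitrogens depart as `[N:10]#[N:3]`, where N3-N10 is a triple bond. What stays behind is `COC[c:5]1[c:1](C)[cH:4][n:11][n:8][c:6]1C`, a single six-membered ring of C1, C4, N11, N8, C6 and C5. Does any new link appear between two atoms that were apart? None does. Look at the ring bonds instead: C4-N11, C4-C1, C6-N8 and C6-C5 are single in the reactant, and each gains double-bond character. N11-N8 and C5-C1, drawn double in the reactant, are ring bonds of that same six-membered ring in the product.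

A reaction energy here is the product side's energy less the reactant side's, taken between the separate, relaxed molecules of the two sides; a single level serves throughout, B3LYP-D3(BJ)/def2-SVP in the gas phase, for geometries and harmonic frequencies too; the class is one in which one molecule becomes two; 298.15 K, every species an ideal gas at 1 atm. This step has an electronic reaction energy of -57.2 kcal/mol; in free energy it stands at -70.5 kcal/mol: a correction of -13.3 kcal/mol. One molecule ends as two, so vibration has turned into free motion: the entropy term alone comes to -12.3 kcal/mol; the rest of the correction, -1.0 kcal/mol, is zero-point energy and thermal enthalpy. Whatever the class, over 8,144 computed steps in which one molecule becomes two, the largest with 24 non-hydrogen atoms, around a median of -15.1 kcal/mol, four in five of the corrections lie from -17.1 kcal/mol to -13.3 kcal/mol; for a step whose class is not counted, that gives: electronic reaction energy less 15.1 kcal/mol, margin 2.0 kcal/mol. The margin is too narrow for some kinds of splitting, though, which take off about 18 kcal/mol. In this class by itself 44 steps are counted: a median correction of -13.4 kcal/mol, with four in five from -14.2 kcal/mol to -13.1 kcal/mol; the step told here stands inside that range. The reaction energy in free energy of a further step of this class is estimated by its electronic reaction energy less 13.4 kcal/mol, the margin being 0.8 kcal/mol, as far as that range reaches from the median; it is the correction's spread that the margin measures: how accurate the reaction energy is at this level is another matter. The coarser rule, worked on this step, gives -72.3 kcal/mol where the calculation has -70.5 kcal/mol: 1.8 kcal/mol apart, inside the coarser rule's margin of 2.0 kcal/mol. The class's rule on this step: -57.2 kcal/mol less 13.4 kcal/mol gives -70.6 kcal/mol, 0.1 kcal/mol from the computed -70.5 kcal/mol, inside the class's margin of 0.8 kcal/mol; on this step the class's rule is the closer of the two.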